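Question: which bonds change in `C=C[C:7]#[N+:6][O-:9].CN(c1ccccc1)[C:8]#[N:1]>>C=C[c:7]1[n:6][o:9][c:8](N(C)c2ccccc2)[n:1]1`, and what does the calculation give for the barrier of this step?

Two bonds have to be made, C7-N1 and O9-C8, and the triple bonds C7-N6 and N1-C8 have to give up part of their order. The step drawn here, read from left to right, is a 1,3-dipolar cycloaddition of a nitrile oxide to a nitrile.

The nitrile oxide is the first reactant. In it, C7 is triply bonded to N6, N6 carries the formal positive charge, and O9, singly bonded to N6, carries the formal negative charge. The ends of this three-atom chain are C7 and O9. Beyond the chain, C7 bears a vinyl group, which is drawn unchanged on both sides of the reaction.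

The second reactant is the nitrile. Its carbon, C8, is triply bonded to the terminal nitrogen N1, and its other bond goes to an amine nitrogen. That amine nitrogen also carries a methyl group and a phenyl ring, and it is drawn with the same three substituents in the product. C7 is to join N1 and O9 is to join C8, so the chain of the first reactant spans both atoms of the nitrile group.

At the saddle point the reacting atoms C7, N6, O9, C8 and N1 form a ring of five atoms.

The product holds a new five-membered oxadiazole ring, with the formal charges gone; in it, C7 bears the vinyl group and C8 bears the amine nitrogen with its methyl group and phenyl ring.

Counted from the separated molecules: electronic energies, gas phase, geometries from B3LYP-D3(BJ)/def2-SVP throughout. This step's barrier reads 14.5 kcal/mol at M06-2X/def2-TZVP and 11.6 kcal/mol at ωB97M-V/def2-TZVP, a move by -2.9 kcal/mol. Among the 56 steps of its class computed alike the median move is -2.9 kcal/mol; between -3.3 kcal/mol and -2.1 kcal/mol lie eight of ten: this step lies inside that span. The barrier at M06-2X/def2-TZVP with the class's median added came within 0.8 kcal/mol of the barrier at ωB97M-V/def2-TZVP in eight of ten or more of these steps: allow for as much on a next step of the class. For this step the sum is 11.6 kcal/mol and the barrier at ωB97M-V/def2-TZVP 11.6 kcal/mol: 0.0 kcal/mol apart, within the allowance; without the median added the miss is 2.9 kcal/mol; this step is one of the 56 steps counted.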